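`O=[C:5]=[CH2:4].c1csc([C:8]#[CH:9])c1`

What sits on the reacting atoms? In the ketene, C5 carries the oxygen and C4 is a methylene end. In the alkyne, C8 bears the thiophene ring through the ring carbon next to sulfur, and C9 is the terminal carbon with its one hydrogen.

Drawn out, the reaction is `O=[C:5]=[CH2:4].c1csc([C:8]#[CH:9])c1>>O=[C:5]1[CH2:4][CH:9]=[C:8]1c1cccs1`. As drawn, from left to right, this step is a [2+2] cycloaddition of a ketene with an alkyne to a cyclobutenone.

Which bonds change? Two bonds form: C4-C9 forms and C5-C8 forms. C4-C5 drops to a single bond, and C8-C9 drops to a double bond. The product carries a four-membered ring.

What should the structures lead one to expect? One would expect the electrophilic carbon C5 to engage C8 first. The forecaster reasoned that the thiophene ring should help by raising the nucleophilicity of C8, which is probably mistaken, as the ring mainly raises that of the terminal carbon C9. It reasoned that an alkyne should still be a weaker partner than an electron-rich alkene, because a triple bond should be stiffer. For the energy of the whole step, the forecaster argued that trading two pi bonds for two new sigma bonds should release much energy. The forecaster expected the four-membered ring to take back part of that gain, but it judged the step clearly downhill.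

How high is the climb in the calculation? What follows is electronic energy at ωB97M-V/def2-TZVP on geometries from B3LYP-D3(BJ)/def2-SVP in the gas phase wherever nothing else is named, with each barrier counted from the separated molecules. This step meets a barrier in electronic energy above the separated molecules at ωB97M-V/def2-TZVP//B3LYP-D3(BJ)/def2-SVP in the gas phase that comes to 31.6 kcal/mol. The blind forecast of 24.0 kcal/mol for the barrier in electronic energy above the separated molecules at ωB97M-V/def2-TZVP//B3LYP-D3(BJ)/def2-SVP in the gas phase came out 7.6 kcal/mol too low.

Does that figure stay put when the same geometries are taken to other levels? On the geometries optimised at B3LYP-D3(BJ)/def2-SVP, the saddle point's and those of the minima on both sides, the barrier in electronic energy above the separated molecules in the gas phase comes to 25.6 kcal/mol at B3LYP-D3(BJ)/def2-SVP, 28.8 kcal/mol at B3LYP/6-31G(d), 23.3 kcal/mol at B3LYP-D3(BJ)/6-31G(d) and 31.6 kcal/mol at ωB97M-V/def2-TZVP. Two comparisons start from the level of the geometries. Set against B3LYP-D3(BJ)/def2-SVP, B3LYP/6-31G(d)//B3LYP-D3(BJ)/def2-SVP raises the barrier, counted from the separated molecules, by 3.2 kcal/mol, both in electronic energy in the gas phase. Set against B3LYP-D3(BJ)/def2-SVP, B3LYP-D3(BJ)/6-31G(d)//B3LYP-D3(BJ)/def2-SVP lowers the barrier, counted from the separated molecules, by 2.3 kcal/mol, both in electronic energy in the gas phase.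

Where does the step lead once the ring has closed? The path ends with a -36.7 kcal/mol reaction energy in electronic energy between the minima at the two ends of the path at ωB97M-V/def2-TZVP//B3LYP-D3(BJ)/def2-SVP in the gas phase. The calculation also has a -39.1 kcal/mol reaction energy in electronic energy between the minima at the two ends of the path at B3LYP-D3(BJ)/def2-SVP in the gas phase. Next comes a -39.8 kcal/mol reaction energy in electronic energy between the separate, relaxed molecules of the two sides at ωB97M-V/def2-TZVP//B3LYP-D3(BJ)/def2-SVP in the gas phase. On this last quantity, the blind forecast of -28.0 kcal/mol for the reaction energy in electronic energy between the separate, relaxed molecules of the two sides at ωB97M-V/def2-TZVP//B3LYP-D3(BJ)/def2-SVP in the gas phase came out 11.8 kcal/mol too high.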